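As drawn, two dienes meet one aldehyde. The chloro member pairs the diene `C/[CH:7]=[CH:2]/[CH:9]=[CH:4]/Cl` with the aldehyde `FC[CH:3]=[O:5]`, and the methoxy member brings the diene `CO/[CH:4]=[CH:9]/[CH:2]=[CH:7]/C` to the same aldehyde. Each diene has a methyl group on C7 and hydrogen on C2 and C9, and the aldehyde has a fluoromethyl group on its carbonyl carbon, C3, with O5 as the carbonyl oxygen. For the chloro member the whole reaction reads `C/[CH:7]=[CH:2]/[CH:9]=[CH:4]/Cl.FC[CH:3]=[O:5]>>C[C@H:7]1[CH:2]=[CH:9][C@@H:4](Cl)[C@@H:3](CF)[O:5]1`. C4-C3 and C7-O5 form, closing a ring of six atoms. The drawing also has C4-C9, C2-C7 and C3-O5 dropping to single bonds, while C9-C2 rises to a double bond. The one change is the group on C4: a chlorine atom in one member, a methoxy group in the other. It stands directly on an atom that gains a bond, and C7 and O5 lie at the opposite end of the new ring's forming edge.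

What does this exchange do to the barrier, and what does it do at C4, at C3 and at the opposite end? Energies are given in electronic energy at ωB97M-V/def2-TZVP//B3LYP-D3(BJ)/def2-SVP in the gas phase and a barrier is counted from the separated molecules, unless something else is named. In the calculation, going from the methoxy member to the chloro member lowers the barrier in electronic energy above the separated molecules at ωB97M-V/def2-TZVP//B3LYP-D3(BJ)/def2-SVP in the gas phase by 1.8 kcal/mol, from 23.3 kcal/mol to 21.5 kcal/mol.

Each member's transition state is endo, with the reacting atoms in a ring of six atoms. The bond orders are of Wiberg's kind, in the IAO basis and the charges are IAO charges, at B3LYP-D3(BJ)/def2-SVP. The bond to ask about is C4-C3, which has the varied group on one of its two ends. What charge does each end carry? As computed, the charge on C4 at the transition state of the methoxy member, 0.06 e, is more positive than that at the transition state of the chloro member, -0.16 e. On the carbonyl carbon at the other end of that bond, the charge on C3 at the transition state of the chloro member, 0.15 e, is more positive than that at the transition state of the methoxy member, 0.12 e.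

Then comes C7-O5, at the opposite end from the varied group. How do the two members compare there, and in the progress of the two new bonds? The two members are about the same in the mean share of their change in bond order that the two forming bonds have made, the charge on C7 and the charge on O5, all at the transition state. Along the path, the transition state is central in both members.

How evenly do the two new bonds change? The methoxy member shows a synchronicity of 0.92 at the transition state of the methoxy member, and the chloro member shows a synchronicity of 0.87 at the transition state of the chloro member.

Where does the step end? The reaction energy in electronic energy between the separate, relaxed molecules of the two sides at ωB97M-V/def2-TZVP//B3LYP-D3(BJ)/def2-SVP in the gas phase for the methoxy member, -25.6 kcal/mol, is higher than that for the chloro member, -30.9 kcal/mol.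

Beside the opening pair of barriers stands a second pair, in which the barrier in electronic energy above the separated molecules at B3LYP-D3(BJ)/def2-SVP in the gas phase for the chloro member, 15.9 kcal/mol, is lower than that for the methoxy member, 17.0 kcal/mol.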